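The cyanomethyl member: `C[C:9](=O)[O:8]/[CH:3]=[C:7](/CC#N)[C:5](C)=[O:2]>>C[C:9](=O)[O:2]/[C:5](C)=[C:7](/CC#N)[CH:3]=[O:8]`. The phenoxy member: `C[C:9](=O)[O:8]/[CH:3]=[C:7](/Oc1ccccc1)[C:5](C)=[O:2]>>C[C:9](=O)[O:2]/[C:5](C)=[C:7](/Oc1ccccc1)[CH:3]=[O:8]`. The two reactions drawn here belong to one class: read from left to right, each is a 1,5-shift of an acyl group between the two oxygens of an enol ester of a 1,3-dicarbonyl compound.

One swap separates the two drawings: the group on C7 is a cyanomethyl group in the cyanomethyl member and a phenoxy group in the phenoxy member. Everything else in the two reactants is identical. The shared skeleton first. C3 carries one hydrogen and O8, and it is double-bonded to C7. O8 bears an acetyl group with C9 as its carbonyl carbon. C7 also carries C5, a ketone carbon with a methyl group and the carbonyl oxygen O2.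

The drawn change is the same for both members: O2-C9 forms and O8-C9 breaks, and the acetyl group ends up on O2. Alongside that, C3-O8 rises to a double bond, O2-C5 drops to a single bond, C5-C7 rises to a double bond and C7-C3 drops to a single bond.

Now the position of the swap. C7 is the middle atom of the five-atom chain O2, C5, C7, C3, O8, two bonds from each oxygen and three from C9. It keeps all its neighbours, while its bonds to C3 and C5 change order. The atom attached to C7 is a methylene carbon carrying the cyano group in the cyanomethyl member, and an oxygen carrying a benzene ring in the phenoxy member. Both groups stay intact.

Each product is again an enol ester: C5 holds the methyl group and O2 with its acetyl group, C5 is double-bonded to C7, and C3 with O8 is now an aldehyde group on C7.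

The barriers are told in electronic energy, all of them at B3LYP-D3(BJ)/def2-SVP; a gap is called only where it is larger than 1.0 kcal/mol; the energies in both media rest on the geometries optimised in the gas phase; the two barriers have one kind of zero: the reactant at its lowest located minimum.

In the gas phase the barrier is 18.0 kcal/mol for the cyanomethyl member and 14.6 kcal/mol for the phenoxy member; the gap is 3.4 kcal/mol, and the lower barrier is the phenoxy member's.

The barriers in a conductor-like polarizable continuum model of acetonitrile are 18.0 kcal/mol for the cyanomethyl member and 14.7 kcal/mol for the phenoxy member, a gap of 3.3 kcal/mol with the phenoxy member as the lower.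

The barriers move by 0.0 kcal/mol for the cyanomethyl member and by +0.1 kcal/mol for the phenoxy member between the gas phase and the conductor-like model of acetonitrile; the gap, the phenoxy member's barrier less the cyanomethyl member's, goes from -3.4 kcal/mol to -3.3 kcal/mol: a move of 0.1 kcal/mol.

For the 311 pairs counted in this class, which 235 reactions make up, the sizes of the moves have these medians: 0.5 kcal/mol for a barrier, 0.3 kcal/mol for a gap; for eight of ten gaps the move is 0.8 kcal/mol or less; 175 of the pairs have a gap that is called in the gas phase: in the conductor-like model of acetonitrile the order is kept in 149 of these, turned round in none and too close to call in 26; this pair is one of those counted.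

As for a further pair of this class, the gap in the conductor-like model of acetonitrile is usually found within 0.8 kcal/mol of the gap in the gas phase; a single barrier moves further, though by less than twice as much: 0.5 kcal/mol in the median against 0.3 kcal/mol; none of these numbers says how accurate the continuum model is.

This pair's own move of the gap, 0.1 kcal/mol, lies within the 0.8 kcal/mol of eight in ten; the phenoxy member has the lower barrier in the gas phase and in the conductor-like model of acetonitrile alike: the order holds.

How often such an estimate holds was counted on some computed cases of the class; for further cases it may hold less often.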